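Start with what the forecaster had in hand: the drawn structures, the list of bonds that change, the method and the question. It had no energy, no length and no bond order from the calculation. You are in the same position for the next few minutes, so look at the molecules. Here partner A is `[CH2:8]=[CH:1]/[CH:9]=[CH:2]\C`, which bears C1, C2, C8 and C9, and partner B is `[CH2:4]=[CH:6]C(=O)N(C)C`, which bears C4 and C6. The whole change reads `C/[CH:2]=[CH:9]\[CH:1]=[CH2:8].CN(C)C(=O)[CH:6]=[CH2:4]>>CN(C)C(=O)[C@@H:6]1[CH2:8][CH:1]=[CH:9][C@H:2](C)[CH2:4]1`. The bonds C8-C6 and C2-C4 are the new bonds. C8-C1 and C9-C2 each drop to a single bond, and so does C6-C4. In the middle of the old four-carbon chain, C1-C9 rises to a double bond. The product is a six-membered carbocycle with a methyl group on C2 and the dimethylamide group on C6.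

How high would the climb be? The forecaster reasoned that the amide group should pull on electrons only moderately and that the methyl group should push only weakly. It expected a free-energy cost simply from tying two molecules into one. The forecaster thought that the methyl group, placed on the inner side of the chain, would cost extra energy when the chain takes up its reactive shape. It also judged the pairing of C2 with C4 and of C8 with C6 to be the electronically poorer match. The exo arrangement was thought to give no help from the carbonyl group.

What about the two new contacts? The forecaster argued that bonding at C4 would normally run ahead, but that the methyl group on C2 should delay it. It therefore expected two moderately unequal distances, with C8-C6 the shorter one. With both bonds still long, the forecaster pictured a central transition state.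

Now to the optimised saddle point. Its reacting atoms form a ring of six atoms, and the vibrational analysis shows a single imaginary frequency of 481i cm-1. Take the bond at the unsubstituted end of partner A: the geometry has C8-C6 measuring 2.39 Å at the transition state. For this distance, the forecast of 2.15 Å for C8-C6 came out 0.24 Å too short. Where does the other contact stand? The same structure has C2-C4 measuring 2.14 Å. The forecast of 2.30 Å for C2-C4 came out 0.16 Å too long.

How far has the bonding come at that point? A word on definitions is needed here: the charges are IAO charges and the bond orders are of Wiberg's kind, in the IAO basis, at B3LYP-D3(BJ)/def2-SVP. Counted that way, C8-C6 stands at 31% of its change in bond order at the transition state, and C2-C4 stands at 43% of its change in bond order. Over the pair, the two forming bonds have made 37% of their change in bond order on average. As to where the saddle point lies along the path, the blind forecast that the transition state would be central does not hold: this is an early transition state.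

You also want to know what the climb is made of, and that calls for a convention on energies: what follows is free energy (harmonic, 1 atm) at ωB97M-V/def2-TZVP on geometries from B3LYP-D3(BJ)/def2-SVP in the gas phase wherever nothing else is named, with each barrier counted from the separated molecules. Splitting the electronic climb into its parts, the 23.8 kcal/mol of electronic energy to distort partner A, the 10.0 kcal/mol of electronic energy to distort partner B and the electronic interaction energy of -19.4 kcal/mol between them add up to the barrier of 14.4 kcal/mol in electronic energy above the separated molecules at B3LYP-D3(BJ)/def2-SVP in the gas phase. At the far side of the hill the calculation finds a -27.1 kcal/mol reaction energy in free energy (harmonic, 1 atm) between the separate, relaxed molecules of the two sides at ωB97M-V/def2-TZVP//B3LYP-D3(BJ)/def2-SVP in the gas phase. And the height itself? The saddle point stands for a barrier of 37.5 kcal/mol in free energy (harmonic, 1 atm) above the separated molecules at ωB97M-V/def2-TZVP//B3LYP-D3(BJ)/def2-SVP in the gas phase. On that height, the blind forecast of 33.0 kcal/mol for the barrier in free energy (harmonic, 1 atm) above the separated molecules at ωB97M-V/def2-TZVP//B3LYP-D3(BJ)/def2-SVP in the gas phase came out 4.5 kcal/mol too low.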